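A: Take `NC(=O)[C@@H:4]([CH3:9])[O:3][CH:6]=[O:5]>>NC(=O)[CH:4]=[CH2:9].[O:3]=[CH:6][OH:5]`: H9-O5 forms, H9-C9 breaks and C4-O3 breaks. C9-C4 rises to a double bond, O3-C6 rises to a double bond and C6-O5 drops to a single bond.

B: Does H9 pass from C9 to O5, with the former H9, C9, C4, O3, C6 and O5 as the reacting atoms?

A: Yes, and at the transition state these atoms form a ring of six atoms.

B: And the name of the step?

A: The step drawn here, read from left to right, is an ester pyrolysis (syn elimination of an acid from a carboxylic or carbonic ester).

B: Then what stays open is the energy. How high is the saddle point, where does the count start, and does the figure move when the level or the medium changes?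

A: For the energies, what follows is electronic energy at ωB97M-V/def2-TZVP on geometries from B3LYP-D3(BJ)/def2-SVP in the gas phase wherever nothing else is named, with each barrier counted from the reactant at its lowest located minimum. The saddle point stands at a 53.2 kcal/mol barrier in electronic energy above the reactant at its lowest located minimum at ωB97M-V/def2-TZVP//B3LYP-D3(BJ)/def2-SVP in the gas phase.

B: Where else can the count start?

A: The path ends in a minimum of its own on the reactant side. The same saddle point then stands with a 50.4 kcal/mol barrier in electronic energy above the minimum at the reactant end of the path at ωB97M-V/def2-TZVP//B3LYP-D3(BJ)/def2-SVP in the gas phase.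

B: Now keep the structures and change the level. What does each level give?

A: Keeping the structures of the saddle point and of the minima on both sides as B3LYP-D3(BJ)/def2-SVP gave them, the barrier in electronic energy above the reactant at its lowest located minimum in the gas phase is 48.2 kcal/mol at B3LYP-D3(BJ)/def2-SVP, 47.4 kcal/mol at B3LYP-D3(BJ)/def2-TZVP, 50.1 kcal/mol at PBE0-D3(BJ)/def2-TZVP and 53.2 kcal/mol at ωB97M-V/def2-TZVP.

B: And the shift against the level that made those geometries?

A: Start with the basis set alone: in electronic energy in the gas phase, the change from B3LYP-D3(BJ)/def2-SVP to B3LYP-D3(BJ)/def2-TZVP//B3LYP-D3(BJ)/def2-SVP moves the barrier, counted from the reactant at its lowest located minimum, by 0.8 kcal/mol, which counts as about the same. Then, with the functional changed too, in electronic energy in the gas phase, the change from B3LYP-D3(BJ)/def2-SVP to PBE0-D3(BJ)/def2-TZVP//B3LYP-D3(BJ)/def2-SVP raises the barrier, counted from the reactant at its lowest located minimum, by 1.9 kcal/mol.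

B: What does a solvent continuum do to the count?

A: Two solvents come in, each by two models. For the first, going from the gas phase to a conductor-like polarizable continuum model of acetonitrile at B3LYP-D3(BJ)/def2-SVP, in electronic energy, moves the barrier, counted from the reactant at its lowest located minimum, by 0.3 kcal/mol, which counts as about the same; going from the gas phase to the SMD (solvation model based on density) continuum model of acetonitrile at B3LYP-D3(BJ)/def2-SVP, in electronic energy, moves the barrier, counted from the reactant at its lowest located minimum, by 0.1 kcal/mol, which counts as about the same.

B: And the second solvent?

A: Here going from the gas phase to a conductor-like polarizable continuum model of toluene at B3LYP-D3(BJ)/def2-SVP, in electronic energy, moves the barrier, counted from the reactant at its lowest located minimum, by 0.1 kcal/mol, which counts as about the same; going from the gas phase to the SMD (solvation model based on density) continuum model of toluene at B3LYP-D3(BJ)/def2-SVP, in electronic energy, moves the barrier, counted from the reactant at its lowest located minimum, by 0.1 kcal/mol, which counts as about the same.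

B: Where does the step end, with `C=CC(N)=O` and `O=CO` as products?

A: The step has a reaction energy in electronic energy between the minima at the two ends of the path at B3LYP-D3(BJ)/def2-SVP in the gas phase that comes to 9.1 kcal/mol. The same step shows a reaction energy in electronic energy between the minima at the two ends of the path at ωB97M-V/def2-TZVP//B3LYP-D3(BJ)/def2-SVP in the gas phase that comes to 9.2 kcal/mol.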